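Student: Could you take me through this step, `C[C:5]#[N+:3][CH-:7]/[C:4](C)=[C:2](/C(F)(F)F)[CH3:8]>>C/[CH:5]=[N:3]/[CH:7]=[C:4](/C)[C:2](C(F)(F)F)=[CH2:8]`?

Tutor: Let us begin with what the drawing shows. C5 is the nitrile carbon: it carries a methyl group and is triply bonded to N3, which bears the positive charge. N3 is joined to C7, the carbon with the negative charge, and C7 is joined to C4, which has a methyl group of its own. C4 is double-bonded to C2, and C2 carries a trifluoromethyl group and the methyl group whose carbon is C8.

The step drawn here, read from left to right, is a [1,6] shift of hydrogen from a methyl group, cis to the dipole on the far carbon of the vinyl group, to the nitrile carbon of a C-vinyl nitrile ylide, giving a 2-azatriene.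

Now compare the two sides of the drawing. H8 leaves C8 and ends up on C5, which means that H8-C8 breaks and H8-C5 forms. In the product, C5 holds the former H8 and is double-bonded to N3. Along the chain, C4-C7 rises to a double bond, C2-C4 drops to a single bond, and C8-C2 rises to a double bond, leaving a methylene end.

That leaves several open questions. How long are the two bonds to H8 at the saddle point? How far has each one come? Where between reactant and product does the saddle point lie?

Take the lengths to begin with: H8-C5 at the transition state, 1.44 Å, is longer than H8-C8, 1.29 Å. For scale, the two ends of the path have H8-C8 measuring 1.11 Å at the reactant end of the path and H8-C5 measuring 1.11 Å at the product end of the path.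

To follow how far each bond has come, we need a measure, and here it is the bond order: the charges are IAO charges and the bond orders are of Wiberg's kind, in the IAO basis, at B3LYP-D3(BJ)/def2-SVP. The saddle point has an H8-C5 bond order of 0.37 at the transition state and an H8-C8 bond order of 0.56. Put as progress, H8-C5 has covered 40% of the way to its product bond order, and H8-C8 has covered 41% of the way to its product bond order. Which of the two has come further? H8-C8 and H8-C5 are about equally far along at the transition state, with a synchronicity of 0.98 at the transition state.

And what about the chain between the two carbons? There the same structure has a C8-C2 bond order of 1.24 at the transition state, a C4-C7 bond order of 1.31 and a C2-C4 bond order of 1.45.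

What charge does H8 carry on its way between the two carbons? The calculation has 0.13 e on H8 at the reactant end of the path and 0.12 e on H8 at the transition state.

Where does all this place the saddle point? This is a central transition state, and the path runs in one stage.

That brings us to the energies, and one convention comes with them. Unless something else is named, barriers are counted from the reactant at its lowest located minimum and given in electronic energy, in the gas phase, at PBE0-D3(BJ)/def2-SVP//B3LYP-D3(BJ)/def2-SVP.

How high is the climb? The calculation gives a barrier that comes to 10.0 kcal/mol above the reactant at its lowest located minimum, in electronic energy at PBE0-D3(BJ)/def2-SVP//B3LYP-D3(BJ)/def2-SVP in the gas phase.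

And where does the step end? It closes with a -18.2 kcal/mol reaction energy between the reactant and the product, each at its lowest located minimum, in electronic energy at PBE0-D3(BJ)/def2-SVP//B3LYP-D3(BJ)/def2-SVP in the gas phase.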